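The forecaster looked at `Nc1ncnc2c1ncn2[C@@H]1O[C@H](CN2CCC[C@]3(C2)C[N@@+:8]([CH2:7][CH:9]=[CH2:2])([O-:3])C3)[C@@H](O)[C@H]1O>>c12c(ncn2[C@@H]2O[C@@H]([C@H]([C@H]2O)O)CN2CC3(CCC2)C[N:8]([O:3][CH2:2][CH:9]=[CH2:7])C3)c(N)ncn1` and thought of a single cyclic shift. Read left to right, the step is a [2,3]-sigmatropic shift of an N-allyl amine oxide.

Which bonds change in the drawing? In the reactant, N8 carries O3 and is joined through C7 to the allyl group, with a formal positive charge on N8 and a formal negative charge on O3. The alkene of that allyl group joins C9 to the terminal carbon C2. In the product, O3 is bonded to C2 and N8 is neutral. So C2-O3 forms and C7-N8 breaks, while C2-C9 becomes a single bond and C9-C7 becomes a double bond.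

How high should the barrier be? The forecaster reasoned that the charge-separated nitrogen-oxygen bond would be neutralised and a carbon-oxygen bond gained, which should give a strong driving force. It thought the oxide should be especially reactive. It argued that charge separation should be smaller at the transition state than in the reactant, and that the barrier should be low.

How long should the two partial bonds be? The forecaster expected both to be long and alike. It pictured an early transition state for so strongly driven a reaction, so C2-O3 should stay long. The forecaster thought C7-N8 should stretch readily, because this weak bond to a cationic nitrogen should loosen with ease.

What does the calculation say on the energy? Behind both geometries and energies stands the neural network potential OrbMol v2. The measure is gas-phase electronic energy, from the starting minimum, except where stated. For the whole step the computation shows a reaction energy of -8.0 kcal/mol between the minima at either end. The step carries a barrier of 29.6 kcal/mol, and the blind forecast of 15.0 kcal/mol for the barrier ended up 14.6 kcal/mol too low. The barrier rests on one initial conformer.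

What bonding does the saddle point show? Wiberg bond orders come from GFN2-xTB. For the two bonds that form and break, the saddle point has a C2-O3 bond order of 0.49 at the saddle point beside a C7-N8 bond order of 0.37. Within the allyl unit it has a C9-C7 bond order of 1.49 beside a C2-C9 bond order of 1.38. These bond orders put the saddle point later than the early transition state that the forecaster pictured.

Now the forming bond. The product holds a C2-O3 distance of 1.42 Å at the product end. The saddle point has C2-O3 of length 1.87 Å in the transition state, and the guess of 2.05 Å for C2-O3 turned out 0.18 Å too long.

What of the breaking bond? The reactant has a C7-N8 length of 1.48 Å in the path's first minimum. The optimised saddle point shows C7-N8 at 1.97 Å at the transition state. The guess of 1.95 Å for C7-N8 came out 0.02 Å too short. The potential was built to copy ωB97M-V/def2-TZVPD. To agree with DFT on similar steps, the energy of the saddle point was lowered by three tenths of a kcal/mol.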